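Start with the drawing. In `C/[N+:6]([CH2-:9])=[CH:2]/[C:5](C)=[O:10]` an acetyl group sits on C2, one of the two carbons of this molecule where a new bond must form. The second reaction uses `C/[N+:6]([CH2-:9])=[CH:2]/c1ccc(F)cc1`, with a 4-fluorophenyl group on that same carbon and everything else identical. The other reacting carbon, C9, is a methylene end, and N6 between the two carries a methyl group. Both molecules meet `FC(F)(F)[C:7]#[CH:4]`, which has the trifluoromethyl group on C7 and a hydrogen on C4. The acetyl case as drawn is `C/[N+:6]([CH2-:9])=[CH:2]/[C:5](C)=[O:10].FC(F)(F)[C:7]#[CH:4]>>C[N:6]1[CH2:9][C:7](C(F)(F)F)=[CH:4][C@@H:2]1[C:5](C)=[O:10]`: C2-C4 forms, C9-C7 forms, and a five-membered ring closes.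

The one change therefore stands directly on an atom that gains a bond. What does the swap do to the barrier? Does it touch C2-C4 alone, or C9-C7 as well?

Here the level is ωB97M-V/def2-TZVP//B3LYP-D3(BJ)/def2-SVP in the gas phase, energies are told in electronic energy and a barrier is measured from the separated molecules, save where something else is named. In the calculation, from the acetyl member to the 4-fluorophenyl member the barrier in electronic energy above the separated molecules at ωB97M-V/def2-TZVP//B3LYP-D3(BJ)/def2-SVP in the gas phase goes down by 4.9 kcal/mol, from 0.1 kcal/mol to -4.8 kcal/mol.

Now the transition states. The bond orders are of Wiberg's kind, in the IAO basis, at B3LYP-D3(BJ)/def2-SVP. The group stands on C2. The bond to ask about next is C2-C4. On this bond, C2-C4 stands at 19% of its change in bond order at the transition state of the acetyl member, and C2-C4 stands at 14% of its change in bond order at the transition state of the 4-fluorophenyl member.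

Then comes the methylene end, with N6 between it and C2. For the bond there, the share of its change in bond order that C9-C7 has made at the transition state of the acetyl member, 22%, is larger than that at the transition state of the 4-fluorophenyl member, 15%. Over both new bonds, the mean share of their change in bond order that the two forming bonds have made at the transition state of the acetyl member, 21%, is larger than that at the transition state of the 4-fluorophenyl member, 14%.

Which new bond has come further in each member? C9-C7 and C2-C4 are about equally far along at the transition state of the acetyl member, and at the transition state of the 4-fluorophenyl member, C9-C7 and C2-C4 are about equally far along. How evenly do they change? The synchronicity at the transition state of the acetyl member, 0.92, and that at the transition state of the 4-fluorophenyl member, 0.96, are about the same. And where on the path does each saddle point sit? The transition state is early in both members.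

Both steps end in a ring, the acetyl one in `CC(=O)[C@H]1C=C(C(F)(F)F)CN1C` and the 4-fluorophenyl one in `CN1CC(C(F)(F)F)=C[C@@H]1c1ccc(F)cc1`. As computed, the reaction energy in electronic energy between the separate, relaxed molecules of the two sides at ωB97M-V/def2-TZVP//B3LYP-D3(BJ)/def2-SVP in the gas phase for the acetyl member, -78.8 kcal/mol, is higher than that for the 4-fluorophenyl member, -94.1 kcal/mol.

Finally, for the two barriers, the barrier in electronic energy above the separated molecules at B3LYP-D3(BJ)/def2-SVP in the gas phase for the acetyl member, -3.1 kcal/mol, is higher than that for the 4-fluorophenyl member, -7.0 kcal/mol.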